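`c1csc([C:7]#[N+:6][O-:4])c1.FC(F)(F)Oc1ccc([C:1]#[N:9])cc1`

The ring in which the bonds change has five atoms, C7, N6 and O4 from one molecule and C1 and N9 from the other, in the reaction `c1csc([C:7]#[N+:6][O-:4])c1.FC(F)(F)Oc1ccc([C:1]#[N:9])cc1>>FC(F)(F)Oc1ccc(-[c:1]2[o:4][n:6][c:7](-c3cccs3)[n:9]2)cc1`. The step drawn here, read from left to right, is a 1,3-dipolar cycloaddition of a nitrile oxide to a cyano group. Two bonds form, C7-N9 and O4-C1. In the drawn product, C1 bears the benzene ring with its trifluoromethoxy group and C7 bears the sulfur-containing ring.

How high is the saddle point on the way to this ring? One saddle point can carry several numbers, so the question has to name a kind of energy, a zero and a level. Unless the sentence names something else, read every energy as electronic energy at ωB97M-V/def2-TZVP on geometries from B3LYP-D3(BJ)/def2-SVP in the gas phase and every barrier as measured from the separated molecules. On that footing the step has a barrier of 13.0 kcal/mol in electronic energy above the separated molecules at ωB97M-V/def2-TZVP//B3LYP-D3(BJ)/def2-SVP in the gas phase.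

What becomes of this number when the kind of energy changes? The vibrations enter through the zero-point term, and the step then has a barrier of 13.5 kcal/mol in electronic energy with zero-point energy above the separated molecules at ωB97M-V/def2-TZVP//B3LYP-D3(BJ)/def2-SVP in the gas phase. Enthalpy comes next, with a barrier of 13.3 kcal/mol in enthalpy above the separated molecules at ωB97M-V/def2-TZVP//B3LYP-D3(BJ)/def2-SVP in the gas phase.

Where does free energy put the saddle point? The harmonic treatment brings a barrier of 26.3 kcal/mol in free energy (harmonic, 1 atm) above the separated molecules at ωB97M-V/def2-TZVP//B3LYP-D3(BJ)/def2-SVP in the gas phase. As a shift, at B3LYP-D3(BJ)/def2-SVP in the gas phase, free energy (harmonic, 1 atm) in place of electronic energy raises the barrier, counted from the separated molecules, by 13.3 kcal/mol.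

What do the soft vibrations do to that value? The treatment of low modes after Grimme gives each vibration an entropy between that of a harmonic oscillator and that of a free rotor, the closer to the rotor the softer the vibration, while zero-point energy and enthalpy stay harmonic. With it the step has a barrier of 27.8 kcal/mol in free energy (low modes after Grimme, 1 atm) above the separated molecules at ωB97M-V/def2-TZVP//B3LYP-D3(BJ)/def2-SVP in the gas phase.

And the standard state? The other choice appears in the next pair of values: a barrier of 24.4 kcal/mol in free energy (harmonic, 1 M) above the separated molecules at ωB97M-V/def2-TZVP//B3LYP-D3(BJ)/def2-SVP in the gas phase, and beside it a barrier of 25.9 kcal/mol in free energy (low modes after Grimme, 1 M) above the separated molecules at ωB97M-V/def2-TZVP//B3LYP-D3(BJ)/def2-SVP in the gas phase.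

That leaves the level of theory. The structures stay as they are, and only the energy evaluated on them changes. Level after level on the same structures (the saddle point and the minima on both sides, from B3LYP-D3(BJ)/def2-SVP), the barrier in electronic energy above the separated molecules in the gas phase reads 9.8 kcal/mol at B3LYP-D3(BJ)/def2-SVP, 10.1 kcal/mol at PBE0-D3(BJ)/def2-SVP, 15.0 kcal/mol at ωB97X-D/6-311+G(d,p), 16.5 kcal/mol at ωB97X-D/def2-TZVP and 13.0 kcal/mol at ωB97M-V/def2-TZVP. Each of the other levels can then be held against the level of the geometry. Set against B3LYP-D3(BJ)/def2-SVP, PBE0-D3(BJ)/def2-SVP//B3LYP-D3(BJ)/def2-SVP moves the barrier, counted from the separated molecules, by 0.3 kcal/mol: the two values count as about the same; both barriers are in electronic energy in the gas phase. The comparison continues: set against B3LYP-D3(BJ)/def2-SVP, ωB97X-D/6-311+G(d,p)//B3LYP-D3(BJ)/def2-SVP raises the barrier, counted from the separated molecules, by 5.2 kcal/mol; both barriers are in electronic energy in the gas phase. Lastly, set against B3LYP-D3(BJ)/def2-SVP, ωB97X-D/def2-TZVP//B3LYP-D3(BJ)/def2-SVP raises the barrier, counted from the separated molecules, by 6.7 kcal/mol; both barriers are in electronic energy in the gas phase.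

Where does the step lead? The ring closure comes with a -47.9 kcal/mol reaction energy in electronic energy between the minima at the two ends of the path at B3LYP-D3(BJ)/def2-SVP in the gas phase. The path ends with a -55.0 kcal/mol reaction energy in electronic energy between the minima at the two ends of the path at ωB97M-V/def2-TZVP//B3LYP-D3(BJ)/def2-SVP in the gas phase.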